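`C[S@:4]([CH2:8][CH3:5])=[N:6]C(=O)OC1CC1`

Which of the bonds H5-N6, H5-C5 and C8-S4 have to be made, and which have to be broken, in `C[S@:4]([CH2:8][CH3:5])=[N:6]C(=O)OC1CC1>>[CH2:5]=[CH2:8].C[S:4][NH:6]C(=O)OC1CC1`?

As drawn, from left to right, this step is a syn elimination of a sulfilimine over five centres, the nitrogen taking the beta hydrogen, giving an alkene and a sulfenamide.

On the product side H5-N6 is new, and H5-C5 and C8-S4 are gone: one bond forms and two break. C5-C8 rises to a double bond. The sulfur-nitrogen bond is drawn double on the left and single on the right.

What stands on the left? One molecule, the sulfilimine `[CH3:5][CH2:8][S@@:4](C)=[N:6]C(=O)OC1CC1`. Its sulfur, S4, is a stereocentre as drawn, and it carries a methyl group, an ethyl group through C8, and N6.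

What stands on the right? Two molecules: the alkene `[CH2:5]=[CH2:8]`, which is ethene, built from C5 and C8, and the sulfenamide `C[S:4][NH:6]C(=O)OC1CC1`, where S4 has two neighbours and carries no stereo mark.

What sits at the reacting atoms? C5 is the methyl end of the ethyl group and C8 its methylene carbon; C5 has three hydrogens on the left, H5 among them, and two on the right. N6 bears the carbonyl carbon of a carbamate, whose ester oxygen leads to a cyclopropyl ring of three carbons.

Throughout this class one molecule becomes two; for both reaction energies the reactant side's energy is taken off the product side's: a difference between the separate, relaxed molecules of the two sides; the level is B3LYP-D3(BJ)/def2-SVP in the gas phase, for geometries and harmonic frequencies too; each species counts as an ideal gas at 1 atm, 298.15 K; what is called the entropy term is minus the temperature times the change of entropy: plus where entropy is lost, minus where it is gained. This step's reaction energy: -6.0 kcal/mol in electronic energy, -19.3 kcal/mol in free energy; the correction is -13.3 kcal/mol. By itself the entropy term is -11.7 kcal/mol: each of the two products has translation and rotation of its own, where the one reactant had a single share; zero-point energy and thermal enthalpy make up the other -1.6 kcal/mol of the correction. Taking every class together, over 8,900 computed steps in which one molecule becomes two, none larger than 27 non-hydrogen atoms, the middle one of the corrections is -15.2 kcal/mol; four in five stay between -17.1 kcal/mol and -13.4 kcal/mol; where no class is known, the rule by the count of molecules serves: take 15.2 kcal/mol off the electronic reaction energy and keep a margin of 1.9 kcal/mol. The margin is too narrow for some kinds of splitting, though, which take off about 18 kcal/mol. -13.7 kcal/mol is the median correction of 95 counted steps of this one class; four in five of them lie from -15.0 kcal/mol to -13.3 kcal/mol; this step's own correction lies at the upper end of that range. For a further step of the class: take 13.7 kcal/mol off its electronic reaction energy to obtain the one in free energy; margin 1.3 kcal/mol, that range's farthest reach from its median, which covers at least four in five of the counted steps; neither margin says how accurate a reaction energy is at this level: each measures the spread of the correction. For this step the count of molecules alone leads to -21.2 kcal/mol, the calculation to -19.3 kcal/mol: a gap of 1.9 kcal/mol, inside the count's margin of 1.9 kcal/mol. By the class's median, -6.0 kcal/mol less 13.7 kcal/mol, the estimate for this step is -19.7 kcal/mol: a gap of 0.4 kcal/mol to the computed -19.3 kcal/mol, inside the class's margin of 1.3 kcal/mol; of the two the class's rule lands nearer.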